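We begin at the reactant end of the path, with the two partners on the left of the arrow and what they make on the right: `[CH2:5]=[S+:1][O-:3].COC(=O)[C:2]#[C:8]C(F)(F)F>>COC(=O)[C:2]1=[C:8](C(F)(F)F)[CH2:5][S:1][O:3]1`. The step drawn here, read from left to right, is a 1,3-dipolar cycloaddition of a sulfine (a thiocarbonyl oxide) to an alkyne.

Let us read the left side slowly. In the sulfine, C5 is a methylene carbon joined by a double bond to S1, and S1 is joined by a single bond to O3; S1 carries a positive formal charge and O3 a negative one. In the alkyne, C2 and C8 share a triple bond; C2 carries the ester group and C8 the trifluoromethyl group.

Now the right side. The product holds a ring of five atoms, running C2, C8, C5, S1, O3 and back to C2, and the formal charges are gone. Two bonds form: C5-C8 and O3-C2. So the drawing pairs the methylene carbon with the carbon that bears the trifluoromethyl group, and the oxygen with the carbon that bears the ester group. C5-S1 drops to a single bond. C8-C2, drawn triple on the left, is drawn double on the right, and the ester group and the trifluoromethyl group stay on their carbons.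

The drawing holds the two ends; the path between them is what we follow now. What follows is electronic energy at B3LYP-D3(BJ)/def2-SVP in the gas phase wherever nothing else is named, with each barrier counted from the complex of the two partners. By bond order is meant the Wiberg bond order in the IAO basis, by charge the IAO charge.

Where on the path does the transition state lie? The transition state comes at 33% of the stretch of the path in which the bonds change. Judged by how far the bond changes have come, the transition state is early.

We keep our eyes on C5-C8 and O3-C2: 33% into the stretch of the path in which the bonds change, the electronic energy at B3LYP-D3(BJ)/def2-SVP in the gas phase stands at 14.3 kcal/mol above the complex of the two partners; C5-C8 is 2.11 Å long (bond order 0.39), O3-C2 is 2.36 Å long (0.22). In the calculation the climb comes out as a 14.3 kcal/mol barrier in electronic energy above the complex of the two partners at B3LYP-D3(BJ)/def2-SVP in the gas phase. Beside it stands a 21.1 kcal/mol barrier in electronic energy above the complex of the two partners at ωB97M-V/def2-TZVP//B3LYP-D3(BJ)/def2-SVP in the gas phase.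

Which of the two new bonds has come further at the transition state? At the transition state, C5-C8 is further along than O3-C2.

And do C5-C8 and O3-C2 change together or one after the other? Along the path O3-C2 lags behind C5-C8. In numbers, C5-C8 is half changed at 39% of the stretch of the path in which the bonds change, and O3-C2 is half changed at 63% of that stretch. Along the path the bonds change in one stage.

The atoms to watch next are still C5, C8, O3 and C2: 98% into the stretch of the path in which the bonds change, the electronic energy at B3LYP-D3(BJ)/def2-SVP in the gas phase stands at 38.0 kcal/mol below the complex of the two partners; C5-C8 is 1.54 Å long (bond order 0.98), O3-C2 is 1.40 Å long (1.04). At 98% of that stretch the path is not yet at its end: the energy there lies 23.4 kcal/mol above the minimum at the product end of the path. For the step as a whole the calculation gives a -61.4 kcal/mol reaction energy in electronic energy between the minima at the two ends of the path at B3LYP-D3(BJ)/def2-SVP in the gas phase. Oxidised sulfur needs a larger basis than def2-SVP. On the same geometries the more reliable ωB97M-V/def2-TZVP gives this step a reaction energy of -51.8 kcal/mol.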